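`Brc1ccc([C@@H:5]([CH:8]=[CH2:9])[O:1][C:4]#[N:2])cc1`

Which atoms take part when this cyanate rearranges, and what becomes of each of their bonds?

The bonds change in a ring of six reacting atoms at the saddle point: O1, C4, N2, C9, C8 and C5, in that order around the ring. Here is the reaction as drawn: `Brc1ccc([C@@H:5]([CH:8]=[CH2:9])[O:1][C:4]#[N:2])cc1>>Brc1ccc(/[CH:5]=[CH:8]/[CH2:9][N:2]=[C:4]=[O:1])cc1`. As drawn, from left to right, this step is a [3,3]-sigmatropic rearrangement of an allylic cyanate or thiocyanate to an isocyanate or isothiocyanate.

Start with the reactant. C5 is a stereocentre with four different partners: a hydrogen, a benzene ring, O1 and C8. The benzene ring carries a bromine at the position opposite C5. C8 bears one hydrogen and is joined by a double bond to C9, a methylene end. O1 links C5 to C4, and C4 is joined by a triple bond to N2: a cyano group on oxygen. N2 has no other partner, and neither O1 nor C4 bears a hydrogen.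

Now the bonds. One bond forms: N2-C9, a new link between the nitrogen and the methylene end. One bond breaks: O1-C5, the link between the oxygen and the stereocentre. Four further bonds remain in place and change their order. C4-O1 rises to a double bond. N2-C4 drops from a triple to a double bond. C5-C8 rises to a double bond. C8-C9 drops to a single bond. No bond of the benzene ring or to the bromine is among these changes.

In the product, `[O:1]=[C:4]=[N:2][CH2:9]/[CH:8]=[CH:5]/c1ccc(Br)cc1`, C9 carries the new isocyanate group through N2, and the new double bond C5-C8 is drawn trans, with the bromophenyl ring on C5 and that methylene on C8. C5 is no longer a stereocentre.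

Counted from the reactant at its lowest located minimum; in this class one molecule passes through the saddle point; all at B3LYP-D3(BJ)/def2-SVP in the gas phase, the geometries and harmonic frequencies too. The energy that vibrations keep at absolute zero, the zero-point energy, differs between starting point and saddle point: that difference is added. In electronic energy 9.1 kcal/mol, with zero-point energy 8.3 kcal/mol: this reaction's correction comes to -0.8 kcal/mol. 168 reactions counted for the class: a median correction of -0.9 kcal/mol, four in five between -1.4 kcal/mol and -0.6 kcal/mol. A margin of 0.5 kcal/mol around the electronic barrier less 0.9 kcal/mol took in at least four in five of these reactions: keep it for a further reaction. Here: 9.1 kcal/mol less 0.9 kcal/mol leaves 8.2 kcal/mol, against 8.3 kcal/mol computed: 0.1 kcal/mol apart, inside the margin.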